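In the step `C1CC[Se:1]C1.C[C:6](=[O:3])[O:7][OH:2]>>C1CC[Se:1](=[O:2])C1.C[C:6]([OH:3])=[O:7]`, which bonds are new on the product side, which are gone, and where does the step stand in its class?

Se1 in `C1CC[Se]C1` is bonded to two methylene carbons, the ends of a saturated five-membered ring of four carbons and the selenium. In `C[C:6](=[O:3])[O:7][OH:2]`, peracetic acid, O2 carries H2 and is bonded to O7; O7 is bonded to C6, and C6 bears a methyl group and the doubly bonded O3. As drawn, from left to right, this step is an oxidation of a selenide to the selenoxide by a peracid. On the product side stand `O=[Se]1CCCC1`, the selenoxide of that ring, and `CC(=O)O`, acetic acid.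

Se1-O2 is a new bond, drawn double, and it gives Se1 a third neighbour beside its two ring carbons. O2-O7 breaks, and O2 passes from O7 to Se1 as a terminal oxygen. O2-H2 breaks as well, and H2 passes from O2 to O3, where H2-O3 is the second new bond. C6-O3 drops to a single bond and O7-C6 rises to a double bond. In the acid, O3 is the hydroxyl oxygen and O7 the carbonyl oxygen.

The geometries come from B3LYP-D3(BJ)/def2-SVP and stay the same at both levels; by reaction energy is meant the difference between the separate, relaxed molecules of the two sides; the energies are electronic, in the gas phase. For this step the calculation gives a reaction energy of -24.2 kcal/mol at B3LYP-D3(BJ)/def2-SVP and of -29.8 kcal/mol at ωB97M-V/def2-TZVP, a shift of -5.6 kcal/mol. Within the class, over 36 counted steps, the shift has its median at -5.4 kcal/mol; -6.0 kcal/mol to -4.1 kcal/mol holds eight of ten; among those counted, this step lies inside that span. For a further step of this class, take 5.4 kcal/mol off its reaction energy at B3LYP-D3(BJ)/def2-SVP to estimate the one at ωB97M-V/def2-TZVP, usually to within 1.3 kcal/mol, as far as that span reaches from the median; such a margin covers the move from one level to the other and says nothing of the error left at the second. For this step the rule yields -24.2 kcal/mol less 5.4 kcal/mol, that is -29.6 kcal/mol; the value computed at ωB97M-V/def2-TZVP is -29.8 kcal/mol; the difference, 0.2 kcal/mol, is inside the margin.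

How often such an estimate holds was counted on some computed cases of the class; for further cases it may hold less often.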